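`CC(C)C[C@:5]1(C(F)(F)F)[CH2:9][C:1](=O)[O:2]1`

Notes on this one, for later. What sits on the reacting atoms comes straight off the drawing: C5 carries a trifluoromethyl group and an isobutyl group, the latter attached through its methylene carbon, and its other two bonds go to C9 and O2. C9 next door is a plain methylene with two hydrogens and no substituent. C1 is the carbonyl carbon, bonded to its exocyclic oxygen, to C9 and to O2. O2 is the ring oxygen, bridging C1 and C5. The whole reaction as drawn: `CC(C)C[C@:5]1(C(F)(F)F)[CH2:9][C:1](=O)[O:2]1>>CC(C)C[C:5](C(F)(F)F)=[CH2:9].O=[C:1]=[O:2]`. As drawn, from left to right, this step is a loss of carbon dioxide from a beta-lactone ([2+2] cycloreversion to an alkene).

The reactant is `CC(C)C[C@:5]1(C(F)(F)F)[CH2:9][C:1](=O)[O:2]1`. Its lactone ring has four ring atoms, and the molecule has no other ring. Going round it: C5 to C9, C9 to C1, C1 to O2, O2 back to C5. C5 is a quaternary centre with four different groups, drawn with a defined configuration.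

Now the bookkeeping of bonds. Two ring bonds break: C9-C1 and C5-O2. They are opposite sides of the ring and share no atom. C9-C5 rises to a double bond, and O2-C1 rises to a double bond. No new connection between atoms appears, as both of those pairs are already bonded in the reactant. So the ring comes apart into two fragments: one molecule goes in and two come out.

One fragment holds C5 and C9, and it is the alkene `[CH2:9]=[C:5](CC(C)C)C(F)(F)F`. C9 ends up as a terminal methylene doubly bonded to C5, and it keeps both its hydrogens. C5 keeps the trifluoromethyl group and the isobutyl group, and with three neighbours in the alkene it is no longer a stereocentre. The other fragment holds C1 and O2 along with the carbonyl oxygen, and it is carbon dioxide, `O=[C:1]=[O:2]`. C1 there has two double bonds, one to O2 and one to the oxygen that was already the carbonyl oxygen. No bond inside the isobutyl group or the trifluoromethyl group is among those that change.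

Question for the path: at the saddle point, how far have C9-C1 and C5-O2 come?

How far a bond has come means the share that it has made of its change in Wiberg bond order between the path's two ends; energies are electronic, at B3LYP-D3(BJ)/def2-SVP, in the gas phase, counted from the minimum at the reactant end of the path. 39.0 kcal/mol is the barrier, -13.6 kcal/mol the reaction energy. The saddle point has C9-C1 at 1.80 Å (bond order 0.54) and C5-O2 at 2.13 Å (bond order 0.20). There the two breaking bonds have come 60% of their way on the mean; in its class, 142 steps computed alike, the median is 59% and eight of ten lie between 57% and 60%: this step lies at the upper edge of that span, within a point of its end. Of these steps the half with a reaction energy of -14.7 kcal/mol or under has its saddle points at a median of 59%, the other half at 59%: within a point of each other: in this class the two halves do not part; this step is of the less downhill half. From class to class: of the 87 classes computed alike, the third whose median reaction energies are the most downhill (-107.9 kcal/mol to -31.5 kcal/mol) has its classes' saddle points at a median of 27%, the middle third 39%, the third at the uphill end (-9.5 kcal/mol to +39.7 kcal/mol) 51%; this step's class, at -14.7 kcal/mol, is of the middle third; for related steps textbooks know this direction, the more downhill the earlier the saddle point, as the Hammond postulate. Over the steps of this step's class the bond in C9-C1's place is the further along at the saddle point in 0 of every 100, the one in C5-O2's place in 98; in 2 the two are level or no call can be made; in this step C5-O2 is the further along. On a next step of this step's class allow for 2 points to either side of the class's median: eight of ten or more of its steps lie within that.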